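`C[C:5]#[N+:6][CH2-:9].CN(C)/[CH:1]=[CH:7]/C=O`

Are C5-C7 and C9-C1 the bonds you have to make here, and what has to break? Read the drawing: `C[C:5]#[N+:6][CH2-:9].CN(C)/[CH:1]=[CH:7]/C=O>>CN(C)[C@@H:1]1[CH2:9][N:6]=[C:5](C)[C@H:7]1C=O`. The step drawn here, read from left to right, is a 1,3-dipolar cycloaddition of a nitrile ylide to an alkene.

Take the left side. What is the ylide? It is a chain of a methyl group, C5, N6 and C9. C5 carries the methyl group and is triply bonded to N6, which bears the positive charge; N6 is singly bonded to C9, a methylene end with the negative charge. Its partner is an alkene, with C1 doubly bonded to C7. C1 bears a dimethylamino group and a hydrogen, and C7 bears a formyl group and a hydrogen. What do you find on the right? One neutral molecule with a five-membered ring made of C1, C9, N6, C5 and C7. C5-C7 and C9-C1 are both new bonds there. Does anything break outright? No: C7-C1 drops to a single bond, and C5 and N6, triply bonded on the left, are doubly bonded in the ring. C1 and C7 are drawn as stereocentres, each with one hydrogen, and C9 has two hydrogens.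

Each reaction energy is taken between the separate, relaxed molecules of the two sides; one set of geometries, optimised at B3LYP-D3(BJ)/def2-SVP, serves both levels; the energies are electronic, in the gas phase. At M06-2X/def2-TZVP this step's reaction energy is -58.9 kcal/mol; at ωB97M-V/def2-TZVP it is -63.5 kcal/mol: the reaction energy shifts by -4.6 kcal/mol. Among the 262 steps counted for this class, the median shift is -3.8 kcal/mol and eight of ten fall between -4.3 kcal/mol and -3.4 kcal/mol; this step is among those counted and lies under that span. As to a further step of the class, its reaction energy at M06-2X/def2-TZVP less 3.8 kcal/mol stands for the one at ωB97M-V/def2-TZVP, give or take 0.5 kcal/mol (how far the span above reaches from its median); the margin tells how well the one level can stand in for the other in this class, not how accurate either is. For this step the rule yields -58.9 kcal/mol less 3.8 kcal/mol, that is -62.7 kcal/mol; at ωB97M-V/def2-TZVP the calculation gives -63.5 kcal/mol, 0.8 kcal/mol away, outside the margin.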